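`C[Si](C)(C)C[N+:5](=[CH2:4])[CH-:9]/[CH:1]=[CH:3]\[CH3:2]`

N5 carries the trimethylsilylmethyl group and stands between the methylene end C4 and C9; the drawing gives N5 a formal positive charge and C9 a formal negative one. C9 bears the vinyl carbons C1 and C3, and C3 bears the methyl carbon C2, whose hydrogen H2 is the atom that moves. The step as drawn is `C[Si](C)(C)C[N+:5](=[CH2:4])[CH-:9]/[CH:1]=[CH:3]\[CH3:2]>>C[Si](C)(C)C[N:5]([CH3:4])/[CH:9]=[CH:1]\[CH:3]=[CH2:2]`. The step drawn here, read from left to right, is a [1,6] shift of hydrogen from a methyl group, cis to the dipole on the far carbon of the vinyl group, to the methylene end of a vinyl azomethine ylide, giving an N-methyl-1-aminodiene. Here H2-C2 breaks and H2-C4 forms. In the same step N5-C4 drops to a single bond, C3-C1 drops to a single bond, and both C2-C3 and C1-C9 rise to double bonds.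

How high is the saddle point of this shift, and does its height remain one number when the kind of energy or the method changes? Here the level is ωB97M-V/def2-TZVP//B3LYP-D3(BJ)/def2-SVP in the gas phase, energies are told in electronic energy and a barrier is measured from the reactant at its lowest located minimum, save where something else is named. For this saddle point the calculation finds an 8.6 kcal/mol barrier above the reactant at its lowest located minimum, in electronic energy at ωB97M-V/def2-TZVP//B3LYP-D3(BJ)/def2-SVP in the gas phase. With zero-point energy included, the shift has a 7.1 kcal/mol barrier above the reactant at its lowest located minimum, in electronic energy with zero-point energy at ωB97M-V/def2-TZVP//B3LYP-D3(BJ)/def2-SVP in the gas phase. Enthalpy places it at a 6.0 kcal/mol barrier above the reactant at its lowest located minimum, in enthalpy at ωB97M-V/def2-TZVP//B3LYP-D3(BJ)/def2-SVP in the gas phase. The harmonic free energy comes to a 9.9 kcal/mol barrier above the reactant at its lowest located minimum, in free energy (harmonic, 1 atm) at ωB97M-V/def2-TZVP//B3LYP-D3(BJ)/def2-SVP in the gas phase. The treatment of low modes after Grimme gives each vibration an entropy between that of a harmonic oscillator and that of a free rotor, closer to the rotor the softer the vibration, while zero-point energy and enthalpy stay harmonic. Treated in this way, the same saddle point has an 8.8 kcal/mol barrier above the reactant at its lowest located minimum, in free energy (low modes after Grimme, 1 atm) at ωB97M-V/def2-TZVP//B3LYP-D3(BJ)/def2-SVP in the gas phase. The change of standard state comes next, and the harmonic treatment then yields a 9.9 kcal/mol barrier above the reactant at its lowest located minimum, in free energy (harmonic, 1 M) at ωB97M-V/def2-TZVP//B3LYP-D3(BJ)/def2-SVP in the gas phase. The treatment of low modes yields an 8.8 kcal/mol barrier above the reactant at its lowest located minimum, in free energy (low modes after Grimme, 1 M) at ωB97M-V/def2-TZVP//B3LYP-D3(BJ)/def2-SVP in the gas phase.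

Other methods can be applied to the same structures. The barrier in electronic energy above the reactant at its lowest located minimum in the gas phase, always with the saddle point and the minima on both sides as optimised at B3LYP-D3(BJ)/def2-SVP, comes to 6.3 kcal/mol at B3LYP-D3(BJ)/def2-SVP, 9.4 kcal/mol at B3LYP/6-31G(d), 6.4 kcal/mol at B3LYP-D3(BJ)/6-31G(d), 8.1 kcal/mol at M06-2X/6-311+G(d,p) and 8.6 kcal/mol at ωB97M-V/def2-TZVP. Starting from the method of the geometries, from B3LYP-D3(BJ)/def2-SVP to B3LYP/6-31G(d)//B3LYP-D3(BJ)/def2-SVP the barrier, counted from the reactant at its lowest located minimum, rises by 3.1 kcal/mol; both barriers are in electronic energy in the gas phase. A second comparison concerns the change of basis set alone: from B3LYP-D3(BJ)/def2-SVP to B3LYP-D3(BJ)/6-31G(d)//B3LYP-D3(BJ)/def2-SVP the barrier, counted from the reactant at its lowest located minimum, moves by 0.1 kcal/mol: the two values count as about the same; both barriers are in electronic energy in the gas phase. A third comparison brings in another functional: from B3LYP-D3(BJ)/def2-SVP to M06-2X/6-311+G(d,p)//B3LYP-D3(BJ)/def2-SVP the barrier, counted from the reactant at its lowest located minimum, rises by 1.8 kcal/mol; both barriers are in electronic energy in the gas phase.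

The shift ends in the aminodiene. The step has a -22.5 kcal/mol reaction energy between the minima at the two ends of the path, in electronic energy at ωB97M-V/def2-TZVP//B3LYP-D3(BJ)/def2-SVP in the gas phase. The same minima also give a -19.4 kcal/mol reaction energy between the minima at the two ends of the path, in electronic energy at B3LYP-D3(BJ)/def2-SVP in the gas phase.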